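Trust the drawing before anything else, and ask what it really shows. The reaction is `C[N-:7][N+:4]#[C:2]C(F)(F)F.C[C:5](c1ccoc1)=[O:3]>>C[N:7]1[N:4]=[C:2](C(F)(F)F)[O:3][C@@:5]1(C)c1ccoc1`. On the left, C2 carries the trifluoromethyl group and is drawn with a triple bond to N4, which bears the positive formal charge. N4 is joined to N7, which bears the negative formal charge and a methyl group. In the second molecule, C5 carries a methyl group and a furan ring, and O3 is doubly bonded to it. On the right, C2-O3 and N7-C5 are new bonds, and a five-membered ring closes through N7, N4, C2, O3 and C5. O3-C5 drops to a single bond, and C2-N4 drops from a triple to a double bond. The step drawn here, read from left to right, is a 1,3-dipolar cycloaddition of a nitrile imine to a carbonyl group.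

What has to be known before anyone quotes a barrier for this step? How high is the saddle point, in which kind of energy, and counted from which zero? The terms come now: what follows is electronic energy at ωB97M-V/def2-TZVP on geometries from B3LYP-D3(BJ)/def2-SVP in the gas phase wherever nothing else is named, with each barrier counted from the separated molecules. On those terms the calculation finds a barrier of 10.1 kcal/mol in electronic energy above the separated molecules at ωB97M-V/def2-TZVP//B3LYP-D3(BJ)/def2-SVP in the gas phase.

Does the zero-point motion of the nuclei touch that figure? With it included, the step has a barrier of 10.7 kcal/mol in electronic energy with zero-point energy above the separated molecules at ωB97M-V/def2-TZVP//B3LYP-D3(BJ)/def2-SVP in the gas phase. Enthalpy comes next, with a barrier of 10.3 kcal/mol in enthalpy above the separated molecules at ωB97M-V/def2-TZVP//B3LYP-D3(BJ)/def2-SVP in the gas phase.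

The free energy of activation is the free-energy difference between the saddle point and its starting point, the quantity that enters the rate constant. The harmonic treatment yields a barrier of 24.7 kcal/mol in free energy (harmonic, 1 atm) above the separated molecules at ωB97M-V/def2-TZVP//B3LYP-D3(BJ)/def2-SVP in the gas phase. How large is the step from the electronic count to this one? Going from electronic energy to free energy (harmonic, 1 atm) at B3LYP-D3(BJ)/def2-SVP in the gas phase raises the barrier, counted from the separated molecules, by 14.6 kcal/mol. And what of the treatment of the low modes? That treatment brings a barrier of 25.1 kcal/mol in free energy (low modes after Grimme, 1 atm) above the separated molecules at ωB97M-V/def2-TZVP//B3LYP-D3(BJ)/def2-SVP in the gas phase. Does the standard state matter as well? The other standard state gives a barrier of 23.2 kcal/mol in free energy (low modes after Grimme, 1 M) above the separated molecules at ωB97M-V/def2-TZVP//B3LYP-D3(BJ)/def2-SVP in the gas phase, and its harmonic counterpart is a barrier of 22.8 kcal/mol in free energy (harmonic, 1 M) above the separated molecules at ωB97M-V/def2-TZVP//B3LYP-D3(BJ)/def2-SVP in the gas phase.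

All of these start from molecules apart. Must the count start there? The complex of the two partners offers a second zero, and the same saddle point then stands at a barrier of 15.3 kcal/mol in electronic energy above the complex of the two partners at ωB97M-V/def2-TZVP//B3LYP-D3(BJ)/def2-SVP in the gas phase. From that zero, the treatment of the low modes brings a barrier of 16.3 kcal/mol in free energy (low modes after Grimme, 1 atm) above the complex of the two partners at ωB97M-V/def2-TZVP//B3LYP-D3(BJ)/def2-SVP in the gas phase. How far apart do the two zeros lie? Counted from the complex of the two partners the barrier in electronic energy at B3LYP-D3(BJ)/def2-SVP in the gas phase is 8.5 kcal/mol higher than counted from the separated molecules. Keep basis-set superposition in mind: with a double-zeta basis, partners that sit close use each other's basis functions, so the complex and the saddle point both come out a few kcal/mol too low relative to the separated molecules.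

Where does the step lead? The step has a reaction energy in electronic energy between the minima at the two ends of the path at B3LYP-D3(BJ)/def2-SVP in the gas phase that comes to -39.5 kcal/mol. It also has a reaction energy in electronic energy between the minima at the two ends of the path at ωB97M-V/def2-TZVP//B3LYP-D3(BJ)/def2-SVP in the gas phase that comes to -48.6 kcal/mol.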